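What sits on the reacting atoms? The step as drawn is `CC[C@@:9]1(CC(=O)OC)[CH2:7][C:8](=O)[O:6]1>>CC[C:9](CC(=O)OC)=[O:6].O=[C:8]=[CH2:7]`. The ring holds four atoms: C9, C7, C8 and O6. C9 bears an ethyl group and a methylene leading on to a methyl ester, C7 is a bare ring methylene, and C8 carries the carbonyl oxygen of the lactone. Which bonds have to go? C7-C9 and O6-C8 break, C7-C8 rises to a double bond, and C9-O6 rises to a double bond.

The step drawn here, read from left to right, is a [2+2] cycloreversion of a beta-lactone to a ketene and a carbonyl compound.

How high should the climb be, from the structures alone? The forecaster reasoned that a carbon-carbon bond and a carbon-oxygen bond would both be lost before the new double bonds were complete. Opening the four-membered ring should help only in part. The forecaster expected the two alkyl groups on C9 to stabilise positive character there. The ester side chain should act as a spectator. The forecaster concluded that the barrier should lie somewhat below that of the unsubstituted ring.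

What does a height mean here? Energies are given in electronic energy at ωB97M-V/def2-TZVP//B3LYP-D3(BJ)/def2-SVP in the gas phase, unless something else is named, and a barrier is counted from the reactant at its lowest located minimum. On that count, the calculation arrives at a barrier in electronic energy above the reactant at its lowest located minimum at ωB97M-V/def2-TZVP//B3LYP-D3(BJ)/def2-SVP in the gas phase that comes to 56.5 kcal/mol. The blind forecast of 38.0 kcal/mol for the barrier in electronic energy above the reactant at its lowest located minimum at ωB97M-V/def2-TZVP//B3LYP-D3(BJ)/def2-SVP in the gas phase was 18.5 kcal/mol too low.

Does the starting point matter? A second zero is available, and with it the calculation has a barrier in electronic energy above the minimum at the reactant end of the path at ωB97M-V/def2-TZVP//B3LYP-D3(BJ)/def2-SVP in the gas phase that comes to 54.8 kcal/mol.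

How much hangs on the method? Keeping the structures of the saddle point and of the minima on both sides as B3LYP-D3(BJ)/def2-SVP gave them, the barrier in electronic energy above the reactant at its lowest located minimum in the gas phase is 51.1 kcal/mol at B3LYP-D3(BJ)/def2-SVP, 59.1 kcal/mol at M06-2X/6-31G(d), 57.8 kcal/mol at ωB97X-D/def2-TZVP and 56.5 kcal/mol at ωB97M-V/def2-TZVP. Each alternative can also be put as a shift. Set against B3LYP-D3(BJ)/def2-SVP, M06-2X/6-31G(d)//B3LYP-D3(BJ)/def2-SVP raises the barrier, counted from the reactant at its lowest located minimum, by 7.9 kcal/mol, both in electronic energy in the gas phase. In the same way, set against B3LYP-D3(BJ)/def2-SVP, ωB97X-D/def2-TZVP//B3LYP-D3(BJ)/def2-SVP raises the barrier, counted from the reactant at its lowest located minimum, by 6.7 kcal/mol, both in electronic energy in the gas phase.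

Does a surrounding continuum move the climb? Going from the gas phase to a conductor-like polarizable continuum model of acetonitrile at B3LYP-D3(BJ)/def2-SVP, in electronic energy, moves the barrier, counted from the reactant at its lowest located minimum, by 0.9 kcal/mol, which counts as about the same. Next, going from the gas phase to the SMD (solvation model based on density) continuum model of acetonitrile at B3LYP-D3(BJ)/def2-SVP, in electronic energy, moves the barrier, counted from the reactant at its lowest located minimum, by 0.9 kcal/mol, which counts as about the same. Then going from the gas phase to a conductor-like polarizable continuum model of toluene at B3LYP-D3(BJ)/def2-SVP, in electronic energy, moves the barrier, counted from the reactant at its lowest located minimum, by 0.6 kcal/mol, which counts as about the same. Last, going from the gas phase to the SMD (solvation model based on density) continuum model of toluene at B3LYP-D3(BJ)/def2-SVP, in electronic energy, moves the barrier, counted from the reactant at its lowest located minimum, by 0.7 kcal/mol, which counts as about the same.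

And where does the step lead? The forecaster reasoned that ring opening and the new ketone carbonyl would only partly pay for the ketene. The forecaster expected the fragmentation to be uphill overall.

The path closes with a 23.6 kcal/mol reaction energy in electronic energy between the minima at the two ends of the path at ωB97M-V/def2-TZVP//B3LYP-D3(BJ)/def2-SVP in the gas phase. Beside it stands a 21.0 kcal/mol reaction energy in electronic energy between the minima at the two ends of the path at B3LYP-D3(BJ)/def2-SVP in the gas phase. The separate products give a 30.4 kcal/mol reaction energy in electronic energy between the separate, relaxed molecules of the two sides at ωB97M-V/def2-TZVP//B3LYP-D3(BJ)/def2-SVP in the gas phase. The blind forecast of 10.0 kcal/mol for the reaction energy in electronic energy between the separate, relaxed molecules of the two sides at ωB97M-V/def2-TZVP//B3LYP-D3(BJ)/def2-SVP in the gas phase was 20.4 kcal/mol too low.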